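Which bonds have to be made and broken in `CC(C)CC[C@:3]1([N:2](C)C)[N:1]=[N:6]1>>CC(C)CC[C:3][N:2](C)C.[N:1]#[N:6]`?

As drawn, from left to right, this step is a loss of dinitrogen from a diazirine to a carbene.

Which bonds are lost, and which are new? Two bonds break, C3-N1 and C3-N6, and both belong to the ring of the reactant. The drawing shows no new bond between atoms that were apart. N1 and N6 stay joined to each other: N1-N6 is a double bond in the drawn ring and a triple bond in the dinitrogen on the right-hand side. C3-N2 is drawn as a single line on both sides of the arrow.

What does the reactant look like around these bonds? In `CC(C)CC[C@:3]1([N:2](C)C)[N:1]=[N:6]1`, a three-membered ring is made up of C3, N1 and N6. N1 and N6 have no substituent, and each is bonded to the other and to C3.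

What else sits on C3? Beyond the two ring bonds, C3 carries two substituents, which makes it a carbon with four neighbours. One is N2, the nitrogen of a dimethylamino group, bearing two methyl groups. The other is an open alkyl chain: two methylene groups in a row, ending in a carbon that bears two methyl groups and one hydrogen.

What is new on the right-hand side? The ring is gone, and there are two molecules in its place. One is `[N:1]#[N:6]`, made of N1 and N6. The other is `CC(C)CC[C:3][N:2](C)C`, in which C3 bears two neighbours, N2 and the first methylene carbon of the chain.

Electronic energies in the gas phase, barriers from the reactant at its lowest located minimum; both levels on geometries from B3LYP-D3(BJ)/def2-SVP.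

This step's barrier reads 16.7 kcal/mol at B3LYP/def2-SVP and 17.2 kcal/mol at B3LYP-D3(BJ)/def2-SVP, a move by +0.5 kcal/mol.

That move has a median of -0.2 kcal/mol in its class (56 steps computed alike) and runs from -0.9 kcal/mol to +0.7 kcal/mol in eight of ten: this step lies inside that span.

A small median move, -0.2 kcal/mol: what counts on a next step of this class computed alike is the allowance, 0.9 kcal/mol around the barrier at B3LYP/def2-SVP with the median added: it held in eight of ten or more of these steps.

This step's own sum, 16.5 kcal/mol, misses its barrier at B3LYP-D3(BJ)/def2-SVP by 0.7 kcal/mol: within the allowance; taken as it is, the barrier at B3LYP/def2-SVP misses that at B3LYP-D3(BJ)/def2-SVP by 0.5 kcal/mol; this step is itself among the 56 steps counted.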